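The propanoyl member: `CCC(=O)[C:3](=[CH2:2])[CH2:7][O:1][C:5]#[N:4]>>CCC(=O)[C:3]([CH2:2][N:4]=[C:5]=[O:1])=[CH2:7]`. The methoxycarbonyloxy member: `COC(=O)O[C:3](=[CH2:2])[CH2:7][O:1][C:5]#[N:4]>>COC(=O)O[C:3]([CH2:2][N:4]=[C:5]=[O:1])=[CH2:7]`. The two reactions shown share their class: either one, taken from left to right as drawn, is a [3,3]-sigmatropic rearrangement of an allylic cyanate or thiocyanate to an isocyanate or isothiocyanate.

The one change between the two structures is the group on C3: a propanoyl group in the propanoyl member, a methoxycarbonyloxy group in the methoxycarbonyloxy member. The propanoyl group is attached through its carbonyl carbon, the methoxycarbonyloxy group through an oxygen. On the left-hand side of each reaction stands an allylic cyanate: C2 is a terminal methylene double-bonded to C3, C3 carries the methylene C7, C7 carries O1, O1 is bonded to C5, and C5 is triple-bonded to N4. On the right-hand side stands an allylic isocyanate: C2 carries N4, the chain N4, C5, O1 has two double bonds, and C7 is the terminal methylene. For both members, N4-C2 forms and O1-C7 breaks. C5-O1 rises to a double bond, N4-C5 goes from triple to double, C7-C3 rises to a double bond, and C3-C2 drops to a single bond. On both sides the group stands on C3, an atom with two of these changing bonds. C2 and C7, the carbons of the formed and the broken bond, are each next to C3, and the group is bonded to neither.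

The reaction energies compared come from the single level B3LYP-D3(BJ)/def2-SVP, for the gas phase; two reaction energies within 1.0 kcal/mol of each other are too close to call; otherwise the more negative one is named as the lower; neither kind of energy has structures of its own: structures and harmonic frequencies are those of B3LYP-D3(BJ)/def2-SVP; both reaction energies are defined alike: the difference between the reactant and the product, each at its lowest located minimum, with the left-hand side subtracted; free energy is meant at 298.15 K, with each molecule as an ideal gas at 1 atm. Taken in electronic energy, the reaction energy is -31.2 kcal/mol in the propanoyl member's case and -31.5 kcal/mol in the methoxycarbonyloxy member's: a difference of 0.3 kcal/mol, too close to call. The propanoyl member has a reaction energy of -30.8 kcal/mol in free energy, the methoxycarbonyloxy member one of -31.9 kcal/mol; the methoxycarbonyloxy member's reaction energy is the lower of the two, by 1.1 kcal/mol. The difference, the methoxycarbonyloxy member's reaction energy less the propanoyl member's, is itself a reaction energy: that of a formal exchange, the methoxycarbonyloxy member's reaction run forwards and the propanoyl member's run backwards. Between electronic energy and free energy the shifts in reaction energy are +0.4 kcal/mol for the propanoyl member, -0.4 kcal/mol for the methoxycarbonyloxy member; the difference was -0.3 kcal/mol and becomes -1.1 kcal/mol: a change of 0.8 kcal/mol. Within the class (205 counted pairs from 147 reactions), a pair's difference changes by a median of 0.7 kcal/mol, against 0.6 kcal/mol for a reaction energy alone, both as sizes; in eight pairs out of ten the change is 1.3 kcal/mol or less; ranking is possible in electronic energy for 151 pairs: in free energy the ranking comes out the same in 121, opposite in none, too close to call in 30; the pairs counted for the class include this pair. For one more pair from the class, the difference in electronic energy serves as the estimate in free energy, to within 1.3 kcal/mol eight times out of ten; the ranking is kept in 121 of 151 ranked pairs; single reaction energies are shifted no more than differences in this class: 0.6 kcal/mol against 0.7 kcal/mol in the median; agreement between the two settings is counted; the accuracy of the harmonic treatment is a separate matter. In this pair the difference changes by 0.8 kcal/mol, within the rule's 1.3 kcal/mol; in electronic energy no lower member can be named, while in free energy the methoxycarbonyloxy member lies lower.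

How often such an estimate holds was counted on some computed cases of the class; for further cases it may hold less often.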